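What the forecaster could see was the drawing of the two molecules, the bonds that change, the level of the calculation and the medium. What it could not see was any computed number. The drawing comes first: `O=Cc1cccc([C:1]#[N+:5][S-:9])c1.Br[C:2]#[CH:3]>>O=Cc1cccc(-[c:1]2[n:5][s:9][c:2](Br)[cH:3]2)c1`

As drawn, from left to right, this step is a 1,3-dipolar cycloaddition of a nitrile sulfide to an alkyne. Partner A is `O=Cc1cccc([C:1]#[N+:5][S-:9])c1`, which bears C1, N5 and S9, and partner B is `[CH:3]#[C:2]Br`, which bears C2 and C3.

Which atoms are in play? In partner A a chain runs from C1 through N5 to S9, with a triple bond drawn between C1 and N5, a formal positive charge on N5 and a formal negative charge on S9. C1 carries a benzene ring, and that ring bears a formyl group meta to C1. In partner B a triple bond joins C2 and C3. C2 bears the bromine and C3 bears the hydrogen. Two bonds form: C1-C3 and S9-C2. The product holds a five-membered ring that carries the bromine and the formyl-bearing benzene ring.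

How high should the barrier be? The forecaster reasoned that a nitrile sulfide would be a reactive dipole. It reasoned further that closing the new ring would be strongly downhill. The forecaster concluded that these two features should hold the electronic part of the barrier down. It expected the cost of bringing two molecules together to be added on top of that electronic part.

What should the new bonds look like at the transition state? The forecaster pictured sulfur as a large atom that would form long bonds. It expected S9-C2 to be markedly longer than C1-C3 at the transition state.

And the transition state as a whole? The forecaster argued that a strongly downhill step should have a transition state resembling the reactants. It pictured both new bonds still long and the triple bonds only slightly bent, and it concluded that the transition state would be early.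

Now the computed structure, beginning at the carbon end. The optimised structure has C1-C3 at 2.33 Å at the transition state. The forecast of 2.25 Å for C1-C3 was 0.08 Å too short, which counts as a hit.

The sulfur end is next. In the same structure the calculation places S9-C2 at 2.78 Å. The forecast of 2.55 Å for S9-C2 was 0.23 Å too short. For the closed ring the calculation has C1-C3 at 1.44 Å at the product end of the path and S9-C2 at 1.73 Å.

Which way does charge move between the partners? For what comes next, by bond order is meant the Wiberg bond order in the IAO basis, by charge the IAO charge, at B3LYP-D3(BJ)/def2-SVP. The frontier orbitals give a starting point: the gap from the HOMO of partner B to the LUMO of partner A at B3LYP-D3(BJ)/def2-SVP, 4.8 eV, is smaller than the gap from the HOMO of partner A to the LUMO of partner B at B3LYP-D3(BJ)/def2-SVP, 6.0 eV. At the saddle point itself, partner A has given up 0.07 e of charge at the transition state, and partner B has taken up 0.07 e of charge at the transition state.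

How far have the bonds come? The saddle point shows a C1-C3 bond order of 0.22 at the transition state and an S9-C2 bond order of 0.20. The two bonds drawn triple in the partners stand at a C1-N5 bond order of 2.16 and a C3-C2 bond order of 2.61. At the transition state, C1-C3 and S9-C2 are about equally far along, and the two forming bonds have made 17% of their change in bond order on average at the transition state. The path runs in one stage, and the blind forecast that the transition state would be early holds: the transition state is early.

What remains is the energy of the step and the height of the climb. Barriers are counted from the separated molecules; unless something else is named they are given in free energy (harmonic, 1 M), in the gas phase, at ωB97M-V/def2-TZVP//B3LYP-D3(BJ)/def2-SVP. Across the whole step the calculation gives a reaction energy in free energy (harmonic, 1 M) between the separate, relaxed molecules of the two sides at ωB97M-V/def2-TZVP//B3LYP-D3(BJ)/def2-SVP in the gas phase that comes to -77.8 kcal/mol. The climb to the saddle point comes out as a 20.7 kcal/mol barrier in free energy (harmonic, 1 M) above the separated molecules at ωB97M-V/def2-TZVP//B3LYP-D3(BJ)/def2-SVP in the gas phase. The blind forecast of 26.0 kcal/mol for the barrier in free energy (harmonic, 1 M) above the separated molecules at ωB97M-V/def2-TZVP//B3LYP-D3(BJ)/def2-SVP in the gas phase was 5.3 kcal/mol too high.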